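`C[N:6]=[N+:4]=[N-:2].C[C:8](C)=[CH:3]Oc1ccccc1`

Look first at what sits on the reacting atoms. On the alkene, C3 carries a hydrogen and a phenoxy group, and its neighbour C8 carries two methyl groups. On the azide, N6 carries a methyl group, N4 stands in the middle and N2 stands bare at the far end. Here is the step: `C[N:6]=[N+:4]=[N-:2].C[C:8](C)=[CH:3]Oc1ccccc1>>C[N:6]1[N:4]=[N:2][C@@H:3](Oc2ccccc2)[C:8]1(C)C`. The step drawn here, read from left to right, is a 1,3-dipolar cycloaddition of an azide to an alkene. You can read the changes off the drawing: two bonds form, N6-C8 and N2-C3. C8-C3 drops to a single bond. N6-N4 drops to a single bond as well. The product is a ring of five atoms.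

What would you expect from these structures alone? The forecaster reasoned that the phenoxy oxygen and the two methyl groups would feed electrons into the double bond. It expected the best pairing to put N2 on C8 and N6 on C3. The forecaster judged the drawn pairing to be mismatched. It reasoned that the methyl group on N6 would have to approach a carbon already carrying two methyl groups. The forecaster expected both effects to push the barrier above that of an unsubstituted azide and alkene. The forecaster reasoned that two new sigma bonds in place of pi bonds should make the step clearly exothermic. It expected the loss of the alkene's conjugation with oxygen to eat into that.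

Now, how high is the climb? Unless something else is named, barriers are counted from the separated molecules and given in electronic energy, in the gas phase, at ωB97M-V/def2-TZVP//B3LYP-D3(BJ)/def2-SVP. The calculation gives a barrier of 22.8 kcal/mol above the separated molecules, in electronic energy at ωB97M-V/def2-TZVP//B3LYP-D3(BJ)/def2-SVP in the gas phase. As for the climb, the blind forecast of 23.0 kcal/mol for the barrier in electronic energy above the separated molecules at ωB97M-V/def2-TZVP//B3LYP-D3(BJ)/def2-SVP in the gas phase came out 0.2 kcal/mol too high, which counts as a hit.

But which number do you quote? Next comes a barrier of 23.7 kcal/mol above the separated molecules, in electronic energy with zero-point energy at ωB97M-V/def2-TZVP//B3LYP-D3(BJ)/def2-SVP in the gas phase. Turn to enthalpy and you have a barrier of 23.1 kcal/mol above the separated molecules, in enthalpy at ωB97M-V/def2-TZVP//B3LYP-D3(BJ)/def2-SVP in the gas phase. The free energy brings a barrier of 36.8 kcal/mol above the separated molecules, in free energy (harmonic, 1 atm) at ωB97M-V/def2-TZVP//B3LYP-D3(BJ)/def2-SVP in the gas phase. Treat the low modes differently and you read a barrier of 37.1 kcal/mol above the separated molecules, in free energy (low modes after Grimme, 1 atm) at ωB97M-V/def2-TZVP//B3LYP-D3(BJ)/def2-SVP in the gas phase.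

What about the standard state? The standard state of a free energy for dissolved molecules is a reference concentration, the unit molarity, in place of a reference gas pressure. On that footing you have a barrier of 34.9 kcal/mol above the separated molecules, in free energy (harmonic, 1 M) at ωB97M-V/def2-TZVP//B3LYP-D3(BJ)/def2-SVP in the gas phase. With the low modes treated the other way, the value is a barrier of 35.2 kcal/mol above the separated molecules, in free energy (low modes after Grimme, 1 M) at ωB97M-V/def2-TZVP//B3LYP-D3(BJ)/def2-SVP in the gas phase.

And where does the step lead? The path has a reaction energy of -20.4 kcal/mol between the minima at the two ends of the path, in electronic energy at B3LYP-D3(BJ)/def2-SVP in the gas phase. The step shows a reaction energy of -26.0 kcal/mol between the minima at the two ends of the path, in electronic energy at ωB97M-V/def2-TZVP//B3LYP-D3(BJ)/def2-SVP in the gas phase. The step ends with a reaction energy of -31.9 kcal/mol between the separate, relaxed molecules of the two sides, in electronic energy at ωB97M-V/def2-TZVP//B3LYP-D3(BJ)/def2-SVP in the gas phase. The blind forecast of -22.0 kcal/mol for the reaction energy in electronic energy between the separate, relaxed molecules of the two sides at ωB97M-V/def2-TZVP//B3LYP-D3(BJ)/def2-SVP in the gas phase came out 9.9 kcal/mol too high.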